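A: Start from the reactant, `CO[C:5](C)([C-:6]=[NH2+:8])[C:3](C)=O`. C5 is a carbon with four substituents: a methoxy group, a methyl group, the acetyl carbon C3 and the carbon C6. C6 carries a formal negative charge and is drawn with a double bond to N8, which bears two hydrogens and a formal positive charge.

B: And C3 is the carbonyl carbon, with its own methyl group and its oxygen. What does the product look like?

A: The product is `CO/[C:5](C)=[C:6](/[C:3](C)=O)[NH2:8]`. The acetyl group now sits on C6, the formal charges are gone, and N8 is a plain amino nitrogen. The methoxy and methyl groups stay on C5.

B: So the acetyl group moves from one carbon to its neighbour. Spell out the bonds.

A: C6-C3 forms. C5-C3 breaks. C5-C6 rises to a double bond, and C6-N8 drops to a single bond. The atoms C3, C5 and C6 make up a ring of three atoms at the transition state.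

B: Then I have three questions. Does the acetyl carbon let go of C5 and bind C6 in one motion or in sequence? Where on the path does the transition state lie? How high is it?

A: Two conventions to begin with: the bond orders are of Wiberg's kind, in the IAO basis. Also, the level is B3LYP-D3(BJ)/def2-SVP in the gas phase and the energies are given in electronic energy, unless something else is named; a barrier is counted from the minimum at the reactant end of the path.

B: Begin near the reactant end. How do the two distances from C3 stand there, and what is the energy?

A: The calculation gives that at 3% of the stretch of the path in which the bonds change the electronic energy at B3LYP-D3(BJ)/def2-SVP in the gas phase is 7.3 kcal/mol above the minimum at the reactant end of the path, with C6-C3 at 2.20 Å (bond order 0.08), C5-C3 at 1.60 Å (0.84).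

B: Next, look at the top of the path, where C3 sits between its two partners.

A: According to the calculation, the transition state comes at 29% of the stretch of the path in which the bonds change. There, at 29% of the stretch of the path in which the bonds change the electronic energy at B3LYP-D3(BJ)/def2-SVP in the gas phase is 17.6 kcal/mol above the minimum at the reactant end of the path, with C6-C3 at 1.84 Å (bond order 0.52), C5-C3 at 1.81 Å (0.52).

B: That touches my question about the sequence. What does the calculation say for the path as a whole?

A: On that, along the path C6-C3 and C5-C3 change together. The shift of the acetyl group has a 17.6 kcal/mol barrier in electronic energy above the minimum at the reactant end of the path at B3LYP-D3(BJ)/def2-SVP in the gas phase.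

B: Is there a second estimate of that height on the same geometries?

A: Yes, the calculation also gives a 20.8 kcal/mol barrier in electronic energy above the minimum at the reactant end of the path at ωB97M-V/def2-TZVP//B3LYP-D3(BJ)/def2-SVP in the gas phase.

B: Then go to the product end. What remains between C3 and C5, and what does the link from C3 to C6 look like there?

A: In the calculation, at 99% of the stretch of the path in which the bonds change the electronic energy at B3LYP-D3(BJ)/def2-SVP in the gas phase is -12.2 kcal/mol above the minimum at the reactant end of the path, with C6-C3 at 1.49 Å (bond order 1.02), C5-C3 at 2.31 Å (0.09).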